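What barrier does the step `C1CC1[NH2+:3][BH3-:7].N#CC[N:1]=[CH2:8]>>C1CC1[NH:3][BH2:7].N#CC[NH:1][CH3:8]` have to climb, and what does its transition state look like?

The forecaster thought that H7 would leave B7 as a hydride bound for C8 and that H3 would leave N3 as a proton bound for N1. The step drawn here, read from left to right, is a transfer of two hydrogens from an amine borane to an imine. Partner A is `[BH3-:7][NH2+:3]C1CC1`, which bears N3, H3, H7 and B7, and partner B is `[CH2:8]=[N:1]CC#N`, which bears N1 and C8.

The structures show what must change. Two bonds form, H3-N1 and H7-C8, and two break, H3-N3 and B7-H7. C8-N1 drops to a single bond. Partner A carries a cyclopropyl ring on N3, and N3 is also joined to B7. In partner B a cyano group stands on the carbon attached to N1.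

The forecaster reasoned that the cyano group would make C8 more electron-poor and therefore a better hydride acceptor. It reasoned also that the same group would lower the basicity of N1 and make the proton's move less favourable. The forecaster expected these two effects to cancel in part. It thought that the polarised imine would speed the hydride's move, and the forecaster inferred a figure for the barrier from this balance.

The forecaster assumed that the hydride's move would be the driving part of the step. It expected B7-H7 to be stretched considerably at the transition state because it thought boron-hydrogen bonds long and weak. The proton's move should lag, with H3-N3 only modestly elongated and H3 still closer to N3 than to N1. The forecaster concluded that one bond well advanced, one only beginning and a clearly exothermic step would put the transition state in the middle of the path.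

Now to the calculation, and to the height of the step. Energies are given in electronic energy at B3LYP-D3(BJ)/def2-TZVP//B3LYP-D3(BJ)/def2-SVP in the gas phase and a barrier is counted from the complex of the two partners, unless something else is named. The climb comes out as a 14.7 kcal/mol barrier at B3LYP-D3(BJ)/def2-TZVP//B3LYP-D3(BJ)/def2-SVP in the gas phase, in electronic energy, above the complex of the two partners. The blind forecast of 20.0 kcal/mol for the barrier in electronic energy above the complex of the two partners at B3LYP-D3(BJ)/def2-TZVP//B3LYP-D3(BJ)/def2-SVP in the gas phase proved 5.3 kcal/mol too high. Over the whole step the calculation arrives at a -28.2 kcal/mol reaction energy at B3LYP-D3(BJ)/def2-TZVP//B3LYP-D3(BJ)/def2-SVP in the gas phase, in electronic energy, between the minima at the two ends of the path.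

The two breaking bonds are the next question. On N3 the optimised structures have H3-N3 at 1.04 Å at the reactant end of the path, then H3-N3 at 1.14 Å at the transition state. The forecast of 1.15 Å for H3-N3 proved 0.01 Å too long, which counts as a hit. At boron the path runs from B7-H7 at 1.23 Å at the reactant end of the path to B7-H7 at 1.39 Å at the transition state. The forecast of 1.40 Å for B7-H7 proved 0.01 Å too long, which counts as a hit.

What of the two new bonds? The saddle point has H3-N1 at 1.50 Å and H7-C8 at 1.38 Å. They finish as H3-N1 at 1.02 Å at the product end of the path and H7-C8 at 1.11 Å.

Charge comes next. By bond order is meant the Wiberg bond order in the IAO basis, by charge the IAO charge, at B3LYP-D3(BJ)/def2-SVP. Between the two partners, partner A has given up 0.26 e of charge at the transition state, and partner B has taken up 0.26 e of charge at the transition state. Boron goes from -0.36 e on B7 at the reactant end of the path to -0.17 e on B7 at the transition state. The atom H7 goes from -0.06 e on H7 at the reactant end of the path to 0.05 e on H7 at the transition state. The atom N1 goes from -0.25 e on N1 at the reactant end of the path to -0.43 e on N1 at the transition state.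

The frontier orbitals are the following item. The gap from the HOMO of partner B to the LUMO of partner A at B3LYP-D3(BJ)/def2-SVP, 8.4 eV, is larger than the gap from the HOMO of partner A to the LUMO of partner B at B3LYP-D3(BJ)/def2-SVP, 6.1 eV.

Which partner pays for the deformation? The electronic distortion energy of partner B at B3LYP-D3(BJ)/def2-SVP in the gas phase, 12.6 kcal/mol, is smaller than that of partner A, 21.4 kcal/mol. Against this cost stands an electronic interaction energy of -34.9 kcal/mol between the two distorted partners at the transition state at B3LYP-D3(BJ)/def2-SVP in the gas phase.

How far have the four bonds come? Along the path the bonds change in one stage. Around H3 the saddle point has H3-N3 with a bond order of 0.61 at the transition state and H3-N1 with a bond order of 0.28. Around H7 it has B7-H7 with a bond order of 0.49 and H7-C8 with a bond order of 0.45. For the hydrogen on nitrogen, H3-N3 has covered 25% of the way to its product bond order, and H3-N1 has covered 24% of the way to its product bond order. For the hydrogen on boron, B7-H7 has covered 50% of the way to its product bond order, and H7-C8 has covered 47% of the way to its product bond order. At the transition state, H3-N3 is less advanced than B7-H7. On average the four forming and breaking bonds stand at 37% of their change in bond order at the transition state. The blind forecast that the transition state would be central does not hold: this is an early transition state.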